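`NC1[CH2:2][CH:4]1[OH:9].[H]/[N:6]=[CH:5]\C`

Two bonds have to be made, C5-C2 and N6-H9, and two have to be broken, C2-C4 and O9-H9. The partners are the aminocyclopropanol `NC1[CH2:2][CH:4]1[OH:9]` and the imine `[H]/[N:6]=[CH:5]\C`, and what comes out is the open-chain amino aldehyde `C[CH:5]([NH2:6])[CH2:2]C(N)[CH:4]=[O:9]`.

What do the drawn structures say about these atoms? C2 is the methylene member of a three-membered ring, and C4 is the ring carbon that carries the hydroxyl group O9-H9. In the imine, C5 is doubly bonded to N6. When C2-C4 breaks, the small ring opens. C4-O9 rises to a double bond and C4 becomes the aldehyde carbon. C5-N6 drops to a single bond, N6 takes up H9, and C5 is joined to C2. The six reacting atoms C2, C4, O9, H9, N6 and C5 form a ring at the transition state.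

Three things are open. Where on the path does the transition state lie? How high is it? Does the hydrogen move between O9 and N6 in company with the making of the carbon-carbon bond, or do these changes have an order?

Two conventions come ahead of any number. For the energies, unless something else is named, an energy here is an electronic energy at B3LYP-D3(BJ)/def2-SVP in the gas phase, and a barrier is counted from the complex of the two partners. For the bonds, by bond order is meant the Wiberg bond order in the IAO basis, by charge the IAO charge.

A good place to begin looking is the hydrogen H9, held between its old partner O9 and its new partner N6, with the ring bond C2-C4 and the gap from C5 to C2 beside it. The calculation finds that 24% into the stretch of the path in which the bonds change, the electronic energy at B3LYP-D3(BJ)/def2-SVP in the gas phase stands at 31.5 kcal/mol above the complex of the two partners; C5-C2 is 2.52 Å long (bond order 0.16), N6-H9 is 1.24 Å long (0.48), C2-C4 is 1.81 Å long (0.65), O9-H9 is 1.24 Å long (0.41).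

Where is the top of the path? In the computed profile, the transition state comes at 30% of the stretch of the path in which the bonds change. As to its character, judged by how far the bond changes have come, the transition state is central.

How high is that top? The path's own level yields a barrier in electronic energy above the complex of the two partners at B3LYP-D3(BJ)/def2-SVP in the gas phase that comes to 33.2 kcal/mol. A single-point energy on the same geometries yields a barrier in electronic energy above the complex of the two partners at ωB97M-V/def2-TZVP//B3LYP-D3(BJ)/def2-SVP in the gas phase that comes to 39.4 kcal/mol.

Now the question of order, and the hydrogen is the place to start. For its two bonds, along the path O9-H9 and N6-H9 change together. How does the new carbon-carbon bond stand relative to that transfer? Here along the path C5-C2 lags behind N6-H9. Is there a pause anywhere in the sequence? Over the whole stretch, along the path the bonds change in one stage.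

What remains is the product end. The things to look at there are the distance between C5 and C2, the separation of C2 from C4 in what was the three-membered ring, and how the former H9 sits on N6, away from O9. At this end, 99% into the stretch of the path in which the bonds change, the electronic energy at B3LYP-D3(BJ)/def2-SVP in the gas phase stands at 1.4 kcal/mol below the complex of the two partners; C5-C2 is 1.77 Å long (bond order 0.88), N6-H9 is 1.01 Å long (0.89), C2-C4 is 2.30 Å long (0.05), O9-H9 is 1.96 Å long (0.03).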